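The groups on the reacting atoms can be read straight off `N#Cc1cccc([N:9]=[N+:5]=[N-:8])c1.NC(=O)[CH:2]=[CH2:6]>>N#Cc1cccc([N:9]2[N:5]=[N:8][C@@H:2](C(N)=O)[CH2:6]2)c1`. One molecule is an aryl azide: a benzene ring with the azide chain on one carbon and a cyano group meta to it. N9 is the azide nitrogen joined to that ring, N5 is the middle nitrogen with the formal positive charge, and N8 is the end nitrogen with the formal negative charge. The other molecule is acrylamide, an alkene with a primary amide group on one of its carbons. C2 carries that amide group and one hydrogen. C6 is the methylene end, with two hydrogens and no other group.

The azide adds across the alkene through its two outer nitrogens. At the methylene end the new bond N9-C6 forms, and at the amide-bearing carbon the new bond N8-C2 forms. No bond breaks outright: C6-C2 drops to a single bond, and N9-N5 drops to a single bond. The product is neutral as drawn, and what is new in it is a ring of five atoms made up of N9, N5, N8, C2 and C6. N9 now has three single bonds, to the aromatic ring, N5 and C6. C2 now bears N8 beside its amide group and hydrogen, and it is drawn as a stereocentre.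

Of this reaction's class 33 reactions are computed by us and summarised on a card (the numbers of one class's reactions, counted together); each is, as drawn, a 1,3-dipolar cycloaddition of an azide to an alkene; these reactions all pair an azide with a monosubstituted alkene; of each the card counts the path that bonds the substituted carbon of the alkene to the terminal nitrogen of the azide. The setting: electronic energy, ωB97M-V/def2-TZVP//B3LYP-D3(BJ)/def2-SVP, the gas phase; a barrier is measured from the separated molecules. From 16.0 kcal/mol to 23.8 kcal/mol run the middle eight tenths of the card's barriers; the median of all is 18.4 kcal/mol. As an estimate for a member left out, the median of the others has a mean absolute error of 2.7 kcal/mol; for 45% of the members it lies within two kcal/mol. For this reaction, left out of the count, the card says 18.5 kcal/mol. For this reaction the calculation gives a barrier of 16.0 kcal/mol. This reaction's barrier falls at the lower edge of the span of eight of ten of the card's barriers, within 0.1 kcal/mol of that end. The estimate missed by 2.5 kcal/mol, too high; that is about as large as the card's mean error of 2.7 kcal/mol. At the saddle point, N9-C6: between 2.03 Å and 2.17 Å in eight of ten of the card's reactions, 2.11 Å by the card's estimate, 2.10 Å in the calculation; N8-C2: between 2.13 Å and 2.25 Å in eight of ten of the card's reactions, 2.19 Å by the card's estimate, 2.20 Å in the calculation. Of the two forming bonds, estimate and calculation have the same one as the longer: N8-C2.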